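Look at the step on the board with me: `[CH2:6]=[NH+:4][CH2-:3].CCO[C:9](C)=[CH2:7]>>CCO[C@:9]1(C)[CH2:3][NH:4][CH2:6][CH2:7]1`. Start where the forecaster started, with the left-hand molecule. The forecaster thought that this molecule with its carbanion end would be very rich in electrons and would have a high-lying occupied orbital.

The step drawn here, read from left to right, is a 1,3-dipolar cycloaddition of an azomethine ylide to an alkene. Partner A is `[CH2:6]=[NH+:4][CH2-:3]`, which bears C3, N4 and C6, and partner B is `[CH2:7]=[C:9](C)OCC`, which bears C7 and C9.

What can you read straight off these drawings? C3 and C6 are the two carbon ends of partner A, with N4 between them. C7 is a bare methylene in partner B, and C9 carries a methyl group and an ethoxy group. C6-C7 and C3-C9 form, and C6-N4 and C7-C9 each drop to a single bond. The product has a five-membered ring that holds C3, N4, C6, C7 and C9.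

What did the forecaster make of partner B? It reasoned that the ethoxy group would push electron density onto C7. The forecaster concluded that partner B would be electron-rich as well. How should two such partners go together? The forecaster judged that they would be somewhat mismatched, and it reasoned that this would raise the barrier. It reasoned that partner A would still be highly reactive because it carried no stabilizing groups. From these two arguments the barrier above the complex of the two partners was expected to come out as one definite value.

Where should the two new bonds stand at the transition state? The forecaster argued that C9 would be hard to approach because it would become a quaternary centre. It expected C3-C9 to be the longer and less developed of the two bonds. C7 was thought to be the nucleophilic end of partner B, and the forecaster reasoned that C6-C7 would develop further.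

And the look of the transition state as a whole? The forecaster reasoned that the step would be strongly exothermic because two sigma bonds would come from two pi bonds. It concluded that the transition state should be early and that both forming bonds should still be long.

Now to the calculation, and to the height of the climb. Unless something else is named, an energy here is an electronic energy at ωB97M-V/def2-TZVP on geometries from B3LYP-D3(BJ)/def2-SVP in the gas phase, and a barrier is counted from the complex of the two partners. This step's numbers are for its exo transition state. Endo and exo go by the alkene's methyl group here, and not by its ether group. Begin with the orbitals of the two partners, where the gap from the HOMO of partner B to the LUMO of partner A at B3LYP-D3(BJ)/def2-SVP, 6.1 eV, is larger than the gap from the HOMO of partner A to the LUMO of partner B at B3LYP-D3(BJ)/def2-SVP, 5.1 eV.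

Next comes the cost of bending each partner into its shape at the transition state. The electronic distortion energy of partner B at B3LYP-D3(BJ)/def2-SVP in the gas phase, 12.3 kcal/mol, is larger than that of partner A, 7.0 kcal/mol. Once bent, the two partners meet with an electronic interaction energy of -12.5 kcal/mol between the two distorted partners at the transition state at B3LYP-D3(BJ)/def2-SVP in the gas phase. The 7.0 kcal/mol of electronic energy to distort partner A, the 12.3 kcal/mol of electronic energy to distort partner B and the electronic interaction energy of -12.5 kcal/mol between them add up to the barrier of 6.8 kcal/mol in electronic energy above the separated molecules at B3LYP-D3(BJ)/def2-SVP in the gas phase.

What about the climb from the complex? For this step the calculation arrives at a barrier in electronic energy above the complex of the two partners at ωB97M-V/def2-TZVP//B3LYP-D3(BJ)/def2-SVP in the gas phase that comes to 11.8 kcal/mol. The blind forecast of 12.0 kcal/mol for the barrier in electronic energy above the complex of the two partners at ωB97M-V/def2-TZVP//B3LYP-D3(BJ)/def2-SVP in the gas phase was 0.2 kcal/mol too high, which counts as a hit.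

And how does the path end? The two ends stand apart by a reaction energy of -62.2 kcal/mol in electronic energy between the minima at the two ends of the path at ωB97M-V/def2-TZVP//B3LYP-D3(BJ)/def2-SVP in the gas phase.

Turn now to the two new bonds. The optimised structure has C6-C7 at 2.52 Å at the transition state. The forecast of 2.15 Å for C6-C7 was 0.37 Å too short. Across the ring lies C3-C9 at 2.38 Å. The forecast of 2.40 Å for C3-C9 was 0.02 Å too long, which counts as a hit. But the guess that C3-C9 would be the longer of the two bonds does not hold: it is the shorter. For comparison, the closed ring has C6-C7 at 1.56 Å at the product end of the path and C3-C9 at 1.55 Å.

How far have the bonds come at the transition state? By bond order is meant the Wiberg bond order in the IAO basis, by charge the IAO charge, at B3LYP-D3(BJ)/def2-SVP. There you find C6-C7 with a bond order of 0.26 at the transition state and C3-C9 with a bond order of 0.26. Beside them stand C6-N4 with a bond order of 1.35, C7-C9 with a bond order of 1.62 and N4-C3 with a bond order of 1.33.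

Charge moves between the partners as well: partner A has given up 0.14 e of charge at the transition state, and partner B has taken up 0.14 e of charge at the transition state.

Now put the new bonds on a single scale. The two forming bonds have made 27% of their change in bond order on average at the transition state. The blind forecast that the transition state would be early holds: this is an early transition state.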